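`COc1ccc([C@H:9]([CH2:8][CH:6]=[CH2:5])[CH:2]=[CH2:7])cc1`

A: Start at C9. It carries a para-methoxyphenyl ring and is bonded to C2 and C8. C2 is the inner carbon of a vinyl group that ends in C7. C8 is a methylene that leads on to C6 and the terminal C5. The step as drawn: `COc1ccc([C@H:9]([CH2:8][CH:6]=[CH2:5])[CH:2]=[CH2:7])cc1>>COc1ccc(/[CH:9]=[CH:2]\[CH2:7][CH2:5][CH:6]=[CH2:8])cc1`.

B: What has to change?

A: C5-C7 forms and C8-C9 breaks. C9-C2 and C6-C8 rise to double bonds, while C5-C6 and C2-C7 drop to single bonds. In the calculation the reacting atoms form a ring of six atoms at the transition state, in a boat shape.

A: The step drawn here, read from left to right, is a Cope rearrangement.

B: What would one expect from the structures alone?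

A: The forecaster reasoned that C9 would carry radical-like character at the saddle point. It reasoned that the para-methoxyphenyl ring would delocalise that character and lower the barrier. The forecaster expected C8-C9 to change before C5-C7.

B: And the position of the saddle point on the path?

A: The forecaster judged it central, since both bonds should be under way there.

B: How many stages?

A: The forecaster expected one transition state and no intermediate, which would make one stage.

B: And the height?

A: The forecaster reasoned that the barrier should equal the typical cost of a boat arrangement minus the aryl stabilisation.

B: Then on to the calculation. What are the terms?

A: For the energies, the setting, unless another is named: electronic energy, B3LYP-D3(BJ)/def2-SVP, the gas phase, with a barrier measured from the minimum at the reactant end of the path. For the bonds, by bond order is meant the Wiberg bond order in the IAO basis, by charge the IAO charge.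

B: Where do C8-C9 and C5-C7 stand on the climb?

A: 24% of the way along the stretch of the path in which the bonds change, the electronic energy at B3LYP-D3(BJ)/def2-SVP in the gas phase lies 29.6 kcal/mol above the minimum at the reactant end of the path; C5-C7 measures 2.63 Å (bond order 0.07), C8-C9 measures 1.97 Å (0.71).

B: Where does the transition state lie?

A: The blind forecast that the transition state would be central holds: early or late is judged here by the bond orders: on average the two forming and breaking bonds have come 48% of their way at the transition state (early under 40%, late over 60%), which makes it central; the place on the way, in per cent of the stretch, is a second measure.

B: Do C8-C9 and C5-C7 change together or one after the other?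

A: The blind forecast that C8-C9 would change before C5-C7 along the path holds: along the path C8-C9 changes before C5-C7. C8-C9 has made half of its change by 41% of the stretch of the path in which the bonds change, and C5-C7 has made half of its change by 63% of that stretch.

B: Is there an intermediate anywhere along it?

A: The blind forecast that the path would run in one stage holds: the path runs in one stage.

B: How high is the saddle point?

A: The climb comes out as a 46.8 kcal/mol barrier above the minimum at the reactant end of the path, in electronic energy at ωB97M-V/def2-TZVP//B3LYP-D3(BJ)/def2-SVP in the gas phase. Beside it stands a 37.4 kcal/mol barrier above the minimum at the reactant end of the path, in electronic energy at B3LYP-D3(BJ)/def2-SVP in the gas phase. The blind forecast of 38.0 kcal/mol for the barrier in electronic energy above the minimum at the reactant end of the path at B3LYP-D3(BJ)/def2-SVP in the gas phase came out 0.6 kcal/mol too high, which counts as a hit.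

B: What do C5-C7 and C8-C9 look like on the far side?

A: 96% of the way along the stretch of the path in which the bonds change, the electronic energy at B3LYP-D3(BJ)/def2-SVP in the gas phase lies 15.6 kcal/mol above the minimum at the reactant end of the path; C5-C7 measures 1.74 Å (bond order 0.88), C8-C9 measures 2.71 Å (0.03). At 96% of that stretch the path is not yet at its end: the energy there lies 19.6 kcal/mol above the minimum at the product end of the path. The calculation gives a reaction energy that comes to -4.0 kcal/mol between the minima at the two ends of the path, in electronic energy at B3LYP-D3(BJ)/def2-SVP in the gas phase.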